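Two bonds have to be made in `C1CC1/[CH:3]=[CH:6]/[CH:4]=[CH2:2].N#C/[CH:1]=[CH:5]/Cl>>N#C[C@H:1]1[CH2:2][CH:4]=[CH:6][C@H:3](C2CC2)[C@@H:5]1Cl`: C2-C1 and C3-C5. As drawn, from left to right, this step is a Diels-Alder reaction.

What becomes of the bonds already there? Nothing has to be broken outright. Each of C2-C4, C6-C3 and C1-C5 drops to a single bond, and C4-C6 rises to a double bond.

What are the two molecules? The diene is a chain of four carbons in the order C3, C6, C4, C2, drawn with double bonds at C6-C3 and C2-C4 and a single bond at C4-C6. C2 is a methylene end, C3 carries a cyclopropyl group and one hydrogen, and C6 and C4 carry one hydrogen each. The cyclopropyl ring has no bond among those that change. The other molecule is an alkene of two carbons, C1 and C5. C1 carries a cyano group and one hydrogen, C5 a chlorine and one hydrogen, and the cyano group and the chlorine are drawn trans to each other.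

Which ends are joined? The methylene end C2 bonds to C1, the carbon with the cyano group. C3, the carbon with the cyclopropyl group, bonds to C5, the carbon with the chlorine.

What shape does the saddle point take? The transition state is exo, and in it the reacting atoms form a ring of six atoms.

What is new in the product? It holds a cyclohexene ring, with its one double bond at C4-C6. C2 is now a ring methylene, and C1, C5 and C3 are drawn as stereocentres, bearing the cyano group, the chlorine and the cyclopropyl group.

Barriers from the separated molecules, in electronic energy, in the gas phase, on geometries optimised at B3LYP-D3(BJ)/def2-SVP. At B3LYP-D3(BJ)/def2-SVP this step's barrier is 13.0 kcal/mol, at ωB97M-V/def2-TZVP 18.6 kcal/mol: a move by +5.6 kcal/mol. In its class, 3,831 steps computed alike, the same change comes to +6.7 kcal/mol in the median and to between +4.2 kcal/mol and +8.0 kcal/mol in eight of ten: this step lies inside that span. Add the class's median to a barrier at B3LYP-D3(BJ)/def2-SVP: in eight of ten or more of these steps the sum lay within 2.5 kcal/mol of the barrier at ωB97M-V/def2-TZVP; on a next step of the class allow for as much. This step's own sum, 19.7 kcal/mol, misses its barrier at ωB97M-V/def2-TZVP by 1.1 kcal/mol: within the allowance.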